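`CO[C:6]1=[N:9][C@H:2](C2OCCO2)[CH2:5]1>>CO[C:6](/[N:9]=[CH:2]/C1OCCO1)=[CH2:5]`

`CO[C:6]1=[N:9][C@H:2](c2cccc(C#N)c2)[CH2:5]1>>CO[C:6](/[N:9]=[CH:2]/c1cccc(C#N)c1)=[CH2:5]`

The two reactions drawn here belong to one class: read from left to right, each is a four-electron ring opening of a 1-azetine.

Both the 1,3-dioxolan-2-yl member and the 3-cyanophenyl member start from the same four-membered ring, made of C6, N9, C2 and C5. C6 carries a methoxy group and is double-bonded to N9. C5 is a ring methylene carbon, and C2 is a stereocentre with one hydrogen and the varied group. The bond change is the same in both reactions. C5-C2 breaks and the ring opens, and no bond forms between atoms that were apart. C5-C6 rises to a double bond, N9-C2 rises to a double bond, and C6-N9 drops to a single bond. The one change between the members is the group on C2, so it sits directly on a reacting atom, the one that loses its bond to C5. In the 1,3-dioxolan-2-yl member, that group is a saturated five-membered ring, and its attachment carbon lies between the two ring oxygens. In the 3-cyanophenyl member, it is a benzene ring with a cyano group meta to the attachment carbon. Each product is an open chain: a terminal methylene C5, then C6 still bearing the methoxy group, then N9, then C2 with its hydrogen and the varied group.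

One set of geometries, from B3LYP-D3(BJ)/def2-SVP, serves both kinds of energy, and the harmonic frequencies come from there too; at 1.0 kcal/mol or less a gap counts as too close to call; either member's barrier starts from the reactant at its lowest located minimum; the numbers compared are barriers at B3LYP-D3(BJ)/def2-SVP in the gas phase; a free energy here means 298.15 K and an ideal gas at 1 atm for every molecule.

The barriers in electronic energy are 38.1 kcal/mol for the 1,3-dioxolan-2-yl member and 29.5 kcal/mol for the 3-cyanophenyl member; between the two lies a gap of 8.6 kcal/mol, the 3-cyanophenyl member being the lower.

In free energy the calculation gives 35.6 kcal/mol for the 1,3-dioxolan-2-yl member and 28.1 kcal/mol for the 3-cyanophenyl member: the 3-cyanophenyl member has the lower barrier, by 7.5 kcal/mol.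

From electronic energy to free energy the 1,3-dioxolan-2-yl member's barrier moves by -2.5 kcal/mol and the 3-cyanophenyl member's by -1.4 kcal/mol; the 3-cyanophenyl member's barrier less the 1,3-dioxolan-2-yl member's makes a gap of -8.6 kcal/mol before the change and of -7.5 kcal/mol after, a move of 1.1 kcal/mol.

Over 399 counted pairs, made of 336 reactions of this class, a barrier's move has a median size of 1.6 kcal/mol, a gap's move one of 0.3 kcal/mol, and eight of ten gaps move by no more than 0.7 kcal/mol; of the 266 pairs whose gap is called in electronic energy, the order in free energy is the same in 251, the reverse in none and too close to call in 15; this pair is one of those counted.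

When a further pair of the class is taken up, the gap in electronic energy stands for the gap in free energy, give or take 0.7 kcal/mol in eight cases of ten; a single barrier is another matter: its median move, 1.6 kcal/mol, is at least twice the gap's, 0.3 kcal/mol; what is counted is what the change of the kind of energy does to a pair's gap, not the error of the harmonic treatment.

This pair's own move of the gap, 1.1 kcal/mol, lies beyond the 0.7 kcal/mol that covers eight cases of ten; the pair's order holds: the 3-cyanophenyl member has the lower barrier in electronic energy and in free energy.

How often such an estimate holds was counted on some computed cases of the class; for further cases it may hold less often.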